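The bonds at stake can be read from the drawn step, `C[C:2]1=[N:8][C@H:4](C)[CH2:1]1>>C[C:2](/[N:8]=[CH:4]\C)=[CH2:1]`. C1-C4 breaks, C1-C2 rises to a double bond, N8-C4 rises to a double bond, and C2-N8 drops to a single bond. No pair of atoms that is unbonded on the left becomes bonded on the right. The reactant, `C[C:2]1=[N:8][C@H:4](C)[CH2:1]1`, holds a four-membered ring with one nitrogen atom in it; the product, `[CH2:1]=[C:2](C)/[N:8]=[CH:4]\C`, holds no ring at all. C2 and C4 each carry a methyl group on both sides of the arrow, and C4 is a stereocentre in the reactant only. In the product the chain runs from C1 through C2 and N8 to C4, with the double bonds C1-C2 and N8-C4 joined by the single bond C2-N8. The step drawn here, read from left to right, is a four-electron ring opening of a 1-azetine.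

Three questions are open at this point. How high is the saddle point between the ring and the open chain? Does that height move when the same geometries are evaluated with other functionals and basis sets? And where does the step end in energy, relative to the ring it started from? The height of one saddle point can be quoted as several different numbers, all correct, and the convention comes next. The level is ωB97M-V/def2-TZVP//B3LYP-D3(BJ)/def2-SVP in the gas phase and the energies are given in electronic energy, unless something else is named; a barrier is counted from the reactant at its lowest located minimum.

For the opening of this ring, the calculation arrives at a barrier in electronic energy above the reactant at its lowest located minimum at ωB97M-V/def2-TZVP//B3LYP-D3(BJ)/def2-SVP in the gas phase that comes to 42.8 kcal/mol. The saddle point and the two minima now stay fixed while the energy method is exchanged. Set side by side, the barrier in electronic energy above the reactant at its lowest located minimum in the gas phase, always with the saddle point and the minima on both sides as optimised at B3LYP-D3(BJ)/def2-SVP, comes to 39.3 kcal/mol at B3LYP-D3(BJ)/def2-SVP, 39.8 kcal/mol at B3LYP-D3(BJ)/6-31G(d), 44.0 kcal/mol at M06-2X/6-31G(d), 44.9 kcal/mol at ωB97X-D/def2-SVP and 42.8 kcal/mol at ωB97M-V/def2-TZVP. Each remaining comparison starts from the level at which the geometries were optimised. With the functional kept and the basis set exchanged, in electronic energy in the gas phase, the change from B3LYP-D3(BJ)/def2-SVP to B3LYP-D3(BJ)/6-31G(d)//B3LYP-D3(BJ)/def2-SVP moves the barrier, counted from the reactant at its lowest located minimum, by 0.5 kcal/mol, which counts as about the same. Exchanging functional and basis set at once brings a second entry: in electronic energy in the gas phase, the change from B3LYP-D3(BJ)/def2-SVP to M06-2X/6-31G(d)//B3LYP-D3(BJ)/def2-SVP raises the barrier, counted from the reactant at its lowest located minimum, by 4.7 kcal/mol. With the basis set kept and the functional exchanged, in electronic energy in the gas phase, the change from B3LYP-D3(BJ)/def2-SVP to ωB97X-D/def2-SVP//B3LYP-D3(BJ)/def2-SVP raises the barrier, counted from the reactant at its lowest located minimum, by 5.6 kcal/mol.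

The last question concerns the two ends of the path, the ring and the open chain. The step has a reaction energy in electronic energy between the minima at the two ends of the path at ωB97M-V/def2-TZVP//B3LYP-D3(BJ)/def2-SVP in the gas phase that comes to 0.4 kcal/mol. It also shows a reaction energy in electronic energy between the minima at the two ends of the path at B3LYP-D3(BJ)/def2-SVP in the gas phase that comes to -3.5 kcal/mol.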